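I start at the ethyl end of this drawing: `CCOC(=O)c1[nH][c:5]([Br:4])[c:9](-[c:1]2[c:2]([Br:7])cc(OC)c(OC)[cH:6]2)[c:3]1[Br:8]`. I follow the chain through the ester to its ring carbon. That carbon belongs to a five-membered ring, and the nitrogen beside it carries a hydrogen. I walk round that ring to C9. From C9 the moving part, C9-C1, runs out to a six-membered ring. Methoxy groups sit at the far edge of that ring. I have my axis now. The step is the passage of two joined aromatic rings through one plane. Of the four atoms beside the axis, C3 bears a bromine, C5 bears a bromine, C6 bears a hydrogen and C2 bears a bromine. Going through the plane brings C5 past C6 and C3 past C2. A neural network potential named OrbMol v2 produced the geometries and energies.

The forecaster looked at the bromines flanking the axis and judged that overlap between the rings could not compete with their repulsion. The start was therefore taken to be almost perpendicular, a little off square because the hydrogen side gave some room. In the flat form the worst contact was placed at Br8 against Br7, pressed together head-on, with the neighbouring ester buttressing Br8 and keeping it from bending away. Br4 passing H6 was counted as a substantial second clash, while the methoxy groups were thought remote, the one beside C6 only stiffening H6 a little. The five-membered ring was credited with help, its outer angles splaying the substituents away from the axis and easing the passage relative to a biaryl built from six-membered rings alone. Bending of both rings, stretching of the central bond and bromine moving out of plane were all foreseen, and the axis was judged fairly stable at ordinary temperature.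

I turn to the calculation. The potential aims to copy ωB97M-V/def2-TZVPD. I take the geometry in order. At the transition state the angle between the two ring planes comes to 6°; it is about 75° before the turn and about 80° after the turn. For the twist at the start the guess came to 80°, about 5° too wide. The torsion C5-C9-C1-C2 measures 176° in the transition state. At the transition state C9-C1 stands at 1.51 Å; it is 1.47 Å before the turn and 1.47 Å after the turn. At the saddle point the angle C9-C1-C6 comes to 115°; it is 119° before the turn and 119° after the turn. I check the contacts next. Where C5 passes C6, the nearest approach is Br4···H6 at 2.30 Å. At the transition state, where C3 meets C2, Br8···Br7 is down to 3.21 Å. Now I read the energies. Gas-phase electronic energy is meant, measured from the first minimum, where nothing else is named. I find a climb of 31.3 kcal/mol in electronic energy to the saddle point. The path was followed from one starting conformer. The forecast of 24.0 kcal/mol for the barrier in electronic energy turned out 7.3 kcal/mol too low. With thermal terms added, I get 32.1 kcal/mol as the free energy of activation at 298 K (low modes after Grimme). I compare the ends. The end minus the start is 0.0 kcal/mol in electronic energy, too little to call one the lower. In free energy at 298 K, end minus start is -0.1 kcal/mol. Only this passage was computed, not the one that brings C5 past C2.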